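`Cc1nnc2c(c(N)[c:4]([C:2](=[O:5])[N:7]3[CH2:1]C(O)([CH2:6]3)c3ccccc3)[s:3]2)c1C`

The carbonyl carbon C2 carries O5, the thiophene carbon C4 and the azetidine nitrogen N7; C4 has the ring sulfur S3 on its flank and, on the other flank, the ring carbon bearing the free amino group, while N7 carries the ring methylenes C1 and C6. Here it is: `Cc1nnc2c(c(N)[c:4]([C:2](=[O:5])[N:7]3[CH2:1]C(O)([CH2:6]3)c3ccccc3)[s:3]2)c1C`. Beyond C1 and C6 the azetidine ends at a carbon holding a hydroxyl and a phenyl, and beyond the thiophene lies the fused pyridazine with its methyl groups. No bond forms or breaks: this is a turn around the bond from carbon to nitrogen of a tertiary amide. The azetidine swings as a whole about C2-N7, taking hydroxyl and phenyl along with it, against the fused core. The structures and energies were obtained with a neural network potential named OrbMol v2. The drawing leaves several things open. Which methylene keeps company with O5 at each end of the swing? What happens to the bond C2-N7 midway, and does N7 fold as it passes? Does the carbonyl hold its line with the thiophene, and what does the turn cost?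

Start with the ends. The side of O5 is held by C6 in the first minimum and by C1 in the second minimum. The drawing makes C6 and C1 equivalent: the two ends differ only in how the rest is folded. Now the swing itself. The torsion angle O5-C2-N7-C1 passes from about 145° through 51° in the transition structure to about -15°. The torsion angle O5-C2-N7-C6 is about 15° in the first minimum, -52° in the transition state and about -145° in the second minimum. At the saddle point both groups on N7 lean toward O5, one on each face of the carbonyl plane. Turn next to the lengths and angles. In the first minimum C2-N7 is 1.36 Å, at the transition state 1.43 Å, in the second minimum 1.36 Å. At the saddle point the angle sum at N7 comes to about 320°; it is 347° in the first minimum and 348° in the second minimum. The carbonyl and the thiophene answer in turn. At the transition state C2-O5 stands at 1.22 Å; it is 1.23 Å in the first minimum and 1.23 Å in the second minimum. At the saddle point C2-C4 stands at 1.44 Å; it is 1.47 Å in the first minimum and 1.47 Å in the second minimum. At the saddle point the twist about C4-C2 (zero when flat) comes to about 0°; it is about 10° in the first minimum and about 5° in the second minimum. The potential stands in for ωB97M-V with def2-TZVPD. Now the energies. Gas-phase electronic energy is meant, measured from the starting form. The full swing takes a 10.0 kcal/mol barrier. The path was traced from one starting conformer. The end lies at 0.3 kcal/mol against the start, which counts as level. Just one of the two ways over the top was calculated.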